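The forecaster thought first of a rearrangement in which six atoms pass their bonds round a ring. What do the drawn structures themselves say? The reactant is `CO[C:2]([O:4][C@@H:1](C1CC1)[CH:9]=[CH2:5])=[CH2:6]` and the product is `CO[C:2](=[O:4])[CH2:6][CH2:5]/[CH:9]=[CH:1]/C1CC1`. O4 links C2 to C1. C2 carries a methoxy group and the methylene C6. C1 carries a cyclopropyl ring and the vinyl group made of C9 and C5. On the way to the product C6-C5 forms and O4-C1 breaks. C2-O4 rises to a double bond, and C1-C9 rises to a double bond as well. C6-C2 drops to a single bond, and so does C9-C5. The reacting atoms form a ring of six atoms at the transition state, in the boat shape.

How did the forecast go from there to its guesses? The forecaster reasoned that the methoxy group on C2 would feed electrons into the fragment that keeps the oxygen. It reasoned that this should ease the climb compared with a parent that has no such group. The forecaster assumed a chair value for an alkoxy-bearing case as its base, and it expected the boat to cost a penalty on top of that base. The barrier it guessed was the base with that penalty added. On the geometry, the forecaster pictured a breaking bond already stretched, while the forming bond should still be long. The forecaster argued that the oxygen-bearing fragment would be stabilised on its own. The bonds were expected to be about equally made and broken, so the forecaster concluded that the transition state would be central.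

What has to be known before any of this can be weighed? The geometry of the saddle point comes before everything else. How long is the new carbon-carbon contact there? The optimised structure has C6-C5 at 2.68 Å at the transition state, against C6-C5 at 1.54 Å at the product end of the path. The blind forecast of 2.35 Å for C6-C5 at the transition state came out 0.33 Å too short. And the bond to oxygen? It starts with O4-C1 at 1.43 Å at the reactant end of the path, and the saddle point shows O4-C1 at 1.90 Å at the transition state. For this second distance, the forecast of 2.00 Å for O4-C1 came out 0.10 Å too long, which counts as a hit.

A length alone does not tell how much of a bond is left, and a sceptic asks for a measure of bonding. A word on that measure: the charges are IAO charges and the bond orders are of Wiberg's kind, in the IAO basis, at B3LYP-D3(BJ)/def2-SVP. In the calculation the saddle point carries a C6-C5 bond order of 0.18 at the transition state and an O4-C1 bond order of 0.44. How far along is each bond on its own scale? C6-C5 has covered 18% of the way to its product bond order, and O4-C1 has covered 52% of the way to its product bond order. The bonds are thus less equally made and broken than the forecaster expected, with the breaking bond ahead. The four bonds that only shift their order can be asked as well. The oxygen side of the ring has a C2-O4 bond order of 1.30 and a C6-C2 bond order of 1.53. The allyl side has a C1-C9 bond order of 1.26 and a C9-C5 bond order of 1.68. Does O4 take up charge on the way? The analysis assigns it a charge of -0.35 e on O4 at the reactant end of the path and a charge of -0.47 e on O4 at the transition state. As for the sequence, along the path C6-C5 lags behind O4-C1, and the path has a single stage. Where does the saddle point then stand between the two ends? On average the two forming and breaking bonds stand at 35% of their change in bond order at the transition state. On that placement, the blind forecast that the transition state would be central does not hold: this is an early transition state.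

The height of the climb is the remaining question, and an energy means nothing until its convention is fixed. Here barriers are counted from the reactant at its lowest located minimum; unless something else is named they are given in free energy (harmonic, 1 M), in the gas phase, at B3LYP-D3(BJ)/def2-TZVP//B3LYP-D3(BJ)/def2-SVP. What lies at the product end? The rearrangement comes with a -37.6 kcal/mol reaction energy in free energy (harmonic, 1 M) between the separate, relaxed molecules of the two sides at B3LYP-D3(BJ)/def2-TZVP//B3LYP-D3(BJ)/def2-SVP in the gas phase. What stands between the two sides is a 16.2 kcal/mol barrier in free energy (harmonic, 1 M) above the reactant at its lowest located minimum at B3LYP-D3(BJ)/def2-TZVP//B3LYP-D3(BJ)/def2-SVP in the gas phase. Against this value, the blind forecast of 31.0 kcal/mol for the barrier in free energy (harmonic, 1 M) above the reactant at its lowest located minimum at B3LYP-D3(BJ)/def2-TZVP//B3LYP-D3(BJ)/def2-SVP in the gas phase came out 14.8 kcal/mol too high.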